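`c1cc(oc1C)[CH2:5][N:2]([C:4]([CH2:6][F:1])=[O:3])[c:7]1ccccc1Oc1ccccc1`

Start with the neighbours of the bond C4-N2. On the carbon side you find O3 and the fluoromethyl group, C6 carrying F1. On the nitrogen side you find C5, a methylene joined to a methylfuran ring, and C7, a benzene ring with a phenoxy group in the ortho position. Here is the whole molecule: `c1cc(oc1C)[CH2:5][N:2]([C:4]([CH2:6][F:1])=[O:3])[c:7]1ccccc1Oc1ccccc1` The moving part is C4-N2, and you can keep your eye on O3 and on the two groups carried by N2.

What kind of motion is this? The motion is a rotation around the carbon-nitrogen bond in an N-aryl amide. Start and end are drawn alike, with no bond formed or broken. A neural network potential named OrbMol v2 provided structures and energies. Before you open those results, follow the reasoning of a blind forecast.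

The forecaster had the structures, the kind of step and a remark on the starting form, and no number. It took the barrier to be mainly the loss of donation from the lone pair on N2 into the carbonyl, a donation already weakened by the aryl ring, though the ortho phenoxy group ought to hold that ring nearly perpendicular to the amide plane, leaving it a weak competitor, an inductive acceptor and a bulky group. It judged the start, with C5 beside O3 and C7 facing C6, the usual preferred form of tertiary anilides, with the ring stacked face-on against the acyl side and the carbonyl oxygen kept away from the ring's electrons and the ether oxygen, and it placed the end somewhat higher. The fluorine on C6, it reasoned, made C4 more electrophilic and nudged the barrier upward, while crowding raised the planar ground state and the gas phase gave the polar planar form no stabilization, and both of these held the barrier down. On balance it settled on a barrier below that of simple dialkyl amides. At the transition state it pictured the nitrogen pyramidalizing and the partial double bond lost, with the axis stretched well beyond its starting length.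

Now open the calculation and take the atoms first. Which group stands beside O3? The side of O3 is held by C5 before the turn and by C7 after the turn. At the transition state the torsion angle O3-C4-N2-C5 comes to 71°; it is about 0° before the turn and about 170° after the turn. At the saddle point the torsion O3-C4-N2-C7 comes to -67°; it is about 180° before the turn and about 0° after the turn. At the saddle point both groups on N2 lean toward O3, one on each face of the carbonyl plane. What happens at the nitrogen? At the saddle point the angle sum at N2 comes to about 345°; it is 360° before the turn and 359° after the turn. And the axis? Before the turn C4-N2 is 1.36 Å, at the transition state 1.43 Å, after the turn 1.36 Å. The forecast of 1.44 Å for the axis at the saddle point turned out 0.01 Å too long. C4-C6 is 1.52 Å at all three points. What of the fluoromethyl group? The group joined through C4-C6 turns as well, and the torsion N2-C4-C6-F1 reads -47° at the transition state, against about -5° before the turn and about -55° after the turn.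

What does the turn cost? The measure is gas-phase electronic energy, from the starting minimum, unless said otherwise. You get an 18.7 kcal/mol barrier in electronic energy, and beside it a free energy barrier of 18.9 kcal/mol at 298 K and one atmosphere (low modes treated after Grimme). The barrier rests on a single starting conformer. The guess of 15.0 kcal/mol for the barrier in electronic energy proved 3.7 kcal/mol too low. OrbMol v2 mimics ωB97M-V with def2-TZVPD. Where does the end land? The end lies at 0.0 kcal/mol in electronic energy against the start, which counts as level. In free energy at 298 K the end lies at 0.8 kcal/mol against the start. Just one of the two paths over the top was calculated.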